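`Cl[C:6]#[N+:2][N-:7]c1ccccc1.C1COC([C:1]#[N:8])O1`

Five atoms, C6, N2, N7, C1 and N8, make up the ring in which the bonds change in the reaction `Cl[C:6]#[N+:2][N-:7]c1ccccc1.C1COC([C:1]#[N:8])O1>>Cl[c:6]1[n:2][n:7](-c2ccccc2)[c:1](C2OCCO2)[n:8]1`. The step drawn here, read from left to right, is a 1,3-dipolar cycloaddition of a nitrile imine to a cyano group. Partner A is `Cl[C:6]#[N+:2][N-:7]c1ccccc1`, which bears N2, C6 and N7, and partner B is `[N:8]#[C:1]C1OCCO1`, which bears C1 and N8. On partner A, C6 carries the chlorine and N7 carries the phenyl group, with N2 between them. On partner B, C1 is the cyano carbon, bonded to a ring carbon that stands between two oxygen atoms, and N8 is the cyano nitrogen. Two bonds form, C6-N8 and N7-C1, and no bond breaks as drawn. In the product these five atoms form a ring that carries the chlorine on C6 and the phenyl group on N7.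

Do the two new bonds close in the same step, and which has come further at the saddle point? Which partner hands over electrons, and what does it cost to bend each one into shape? How high is the climb?

Start with the geometry. The optimised saddle point has 2.19 Å for C6-N8 and 2.30 Å for N7-C1 at the transition state, and the finished ring has C6-N8 measuring 1.35 Å at the product end of the path and N7-C1 measuring 1.36 Å. A word on terms before judging progress: by bond order is meant the Wiberg bond order in the IAO basis, by charge the IAO charge, at B3LYP-D3(BJ)/def2-SVP. The saddle point shows a bond order of 0.23 for C6-N8 at the transition state and a bond order of 0.19 for N7-C1. At the transition state, C6-N8 and N7-C1 are about equally far along. The two forming bonds have made 16% of their change in bond order on average at the transition state, and the saddle point is early. Along the path the bonds change in one stage.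

Now the electrons: partner A has given up 0.03 e of charge at the transition state, and partner B has taken up 0.03 e of charge at the transition state.

Next come the energies. Energies are given in electronic energy at ωB97M-V/def2-TZVP//B3LYP-D3(BJ)/def2-SVP in the gas phase and a barrier is counted from the complex of the two partners, unless something else is named. The bending bill reads like this: the electronic distortion energy of partner A at B3LYP-D3(BJ)/def2-SVP in the gas phase, 10.4 kcal/mol, is larger than that of partner B, 2.8 kcal/mol. Once bent, the two partners meet with an electronic interaction energy of -12.9 kcal/mol between the two distorted partners at the transition state at B3LYP-D3(BJ)/def2-SVP in the gas phase. The climb comes out as a barrier of 9.6 kcal/mol at ωB97M-V/def2-TZVP//B3LYP-D3(BJ)/def2-SVP in the gas phase, in electronic energy, above the complex of the two partners. The step ends with a -87.0 kcal/mol reaction energy at ωB97M-V/def2-TZVP//B3LYP-D3(BJ)/def2-SVP in the gas phase, in electronic energy, between the minima at the two ends of the path.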